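Which bonds have to be made and broken in `C[O:6][C:2][CH2:3]C1CCC1>>C[O:6]/[CH:2]=[CH:3]\C1CCC1`? The bond to make is H3-C2, and the bond to break is H3-C3.

The step drawn here, read from left to right, is a 1,2-shift of hydrogen in a singlet carbene.

What is the molecule on the left? It is the carbene `C[O:6][C:2][CH2:3]C1CCC1`. C2 is the carbene carbon and carries no hydrogen, and a methoxy group sits on it through O6. The neighbouring carbon, C3, carries H3, a second hydrogen and a cyclobutyl ring. That ring has four carbon atoms.

What is the molecule on the right? It is the enol ether `CO/C=C\C1CCC1`, drawn with the methoxy group and the cyclobutyl ring cis across its double bond.

What becomes of the link between the reacting carbons? C3-C2 rises to a double bond.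

How do the two carbons compare in their neighbours? C2 has two neighbours on the reactant side and three on the product side, the new one being the former H3. C3 has four neighbours on the reactant side and three on the product side. Each of the two carbons carries one hydrogen on the product side.

Both reaction energies are differences between the reactant and the product, each at its lowest located minimum, product side less reactant side; everything here is at B3LYP-D3(BJ)/def2-SVP in the gas phase, the geometries and harmonic frequencies too; the class is one in which one molecule becomes another; free energies are for ideal gases at 298.15 K, each species at 1 atm. The correction of this step is +0.3 kcal/mol: its reaction energy is -42.5 kcal/mol in electronic energy and -42.2 kcal/mol in free energy. This correction is made of +1.0 kcal/mol in zero-point energy and thermal enthalpy and -0.7 kcal/mol in the entropy term.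

For the 14,077 computed steps of whatever class in which one molecule becomes another, the largest with 26 non-hydrogen atoms, 0.0 kcal/mol is the median correction, and from -1.7 kcal/mol to +2.8 kcal/mol lie four in five; a step of an unknown class can go by its electronic reaction energy alone, give or take 2.8 kcal/mol. Counting this class alone, 117 steps give a median correction of +1.7 kcal/mol, four in five between +0.3 kcal/mol and +2.8 kcal/mol; the step told here stands at the lower end of that range. With the class known, add 1.7 kcal/mol to a further step's electronic reaction energy to get the one in free energy, with a margin of 1.4 kcal/mol, as far as that range reaches from the median; such a margin covers the correction alone and says nothing of how accurate either reaction energy is.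

Worked on this step, the rule by the count of molecules keeps -42.5 kcal/mol; computed: -42.2 kcal/mol; 0.3 kcal/mol apart, inside the count's margin of 2.8 kcal/mol. With the class's median instead, -42.5 kcal/mol plus 1.7 kcal/mol makes -40.8 kcal/mol, 1.4 kcal/mol away from the computed -42.2 kcal/mol, inside the class's margin of 1.4 kcal/mol; of the two the rule by the count of molecules lands nearer.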